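`C/[C:6](C1OCCO1)=[S+:4]\[O-:9].OC[C:5]#[CH:8]`

One position changes in this series: the group on C5. Five groups are tried there: hydroxymethyl, trifluoromethyl, difluoromethyl, cyanomethyl and methyl.

What do the five members share? The hydroxymethyl member, drawn with its labels, is `C/[C:6](C1OCCO1)=[S+:4]\[O-:9].OC[C:5]#[CH:8]>>C[C@:6]1(C2OCCO2)[S:4][O:9][CH:8]=[C:5]1CO`. The partner that holds the sulfur and the oxygen, `C/[C:6](=[S+:4]\[O-:9])C1OCCO1`, is the same in all five. In each member two bonds form, C6-C5 and O9-C8, C6-S4 drops to a single bond, and C5-C8 drops from a triple to a double bond. At the transition state the reacting atoms make a ring of five atoms.

Where does the difference sit? C5 is one of the two alkyne carbons, and the group is attached directly to it. This atom takes the new bond to C6. C8, the other alkyne carbon, carries a hydrogen in every member and takes the new bond to O9. Every group reaches C5 through one carbon atom. That carbon bears fluorine in two members: three fluorines in the trifluoromethyl member, whose alkyne is `C#CC(F)(F)F`, and two in the difluoromethyl member, `C#CC(F)F`. In the hydroxymethyl and cyanomethyl members it is a methylene carbon with a hydroxyl or a cyano group on it, as in `C#CCC#N`. In the methyl member, `C#CC`, it carries hydrogens alone.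

How high is the barrier in each member? All energies come under one convention: the level is ωB97M-V/def2-TZVP//B3LYP-D3(BJ)/def2-SVP in the gas phase, the energies are given in electronic energy and a barrier is counted from the separated molecules, unless something else is named. In rising order of the barrier in electronic energy above the separated molecules at ωB97M-V/def2-TZVP//B3LYP-D3(BJ)/def2-SVP in the gas phase: the trifluoromethyl member, 19.8 kcal/mol; the difluoromethyl member, 21.3 kcal/mol; the hydroxymethyl member, 23.9 kcal/mol, and the cyanomethyl member, 24.4 kcal/mol, about the same; the methyl member, 27.3 kcal/mol. The calculation finds a range of 7.5 kcal/mol between the lowest and the highest value of the barrier in electronic energy above the separated molecules at ωB97M-V/def2-TZVP//B3LYP-D3(BJ)/def2-SVP in the gas phase in the series.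

Which other quantity changes along with these barriers? Take the energy of the whole reaction to begin with. In rising order of the reaction energy in electronic energy between the separate, relaxed molecules of the two sides at ωB97M-V/def2-TZVP//B3LYP-D3(BJ)/def2-SVP in the gas phase: the trifluoromethyl member, -60.2 kcal/mol; the difluoromethyl member, -57.0 kcal/mol; the hydroxymethyl member, -55.9 kcal/mol; the cyanomethyl member, -54.5 kcal/mol; the methyl member, -49.9 kcal/mol. Does the reaction energy go along with the barrier here? Among the five members, in every pair that differs in both, the lower barrier in electronic energy above the separated molecules at ωB97M-V/def2-TZVP//B3LYP-D3(BJ)/def2-SVP in the gas phase goes with the lower reaction energy between the separate, relaxed molecules of the two sides.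

The geometry of the transition state comes next. In rising order of the length of C6-C5 at the transition state: the methyl member, 2.24 Å, and the cyanomethyl member, 2.25 Å, and the hydroxymethyl member, 2.25 Å, about the same; the difluoromethyl member, 2.31 Å; the trifluoromethyl member, 2.36 Å. Does the C6-C5 distance go along with the barrier? Among the five members, in every pair that differs in both, the lower barrier in electronic energy above the separated molecules at ωB97M-V/def2-TZVP//B3LYP-D3(BJ)/def2-SVP in the gas phase goes with the longer C6-C5 distance at the transition state; in two further pairs the barrier differs though that distance does not.

The other new bond is O9-C8. In rising order of the length of O9-C8 at the transition state: the trifluoromethyl member, 2.01 Å; the difluoromethyl member, 2.06 Å; the cyanomethyl member, 2.11 Å, and the methyl member, 2.12 Å, and the hydroxymethyl member, 2.13 Å, about the same.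

How far have the new bonds come at that point? Charges are IAO charges and bond orders are Wiberg bond orders in the IAO basis, at B3LYP-D3(BJ)/def2-SVP. The transition state is early in all five members. On average the two forming bonds stand at 30% of their change in bond order at the transition state of the trifluoromethyl member, and on average the two forming bonds stand at 32% of their change in bond order at the transition state of the methyl member. Which of the two new bonds has come further in the two members with fluorine? O9-C8 and C6-C5 are about equally far along at the transition state of the trifluoromethyl member, and at the transition state of the difluoromethyl member, O9-C8 and C6-C5 are about equally far along.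

What charge does C5, the atom that bears the group, carry at the transition state? In rising order of the charge on C5 at the transition state: the trifluoromethyl member, -0.18 e; the difluoromethyl member, -0.14 e; the cyanomethyl member, -0.09 e, and the hydroxymethyl member, -0.09 e, about the same; the methyl member, -0.06 e. Does the charge on C5 go along with the barrier? Among the five members, in every pair that differs in both, the lower barrier in electronic energy above the separated molecules at ωB97M-V/def2-TZVP//B3LYP-D3(BJ)/def2-SVP in the gas phase goes with the more negative charge on C5 at the transition state.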